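How much does the barrier of this step depend on the level of theory?

Let us start with the two molecules. In `Br[C:2]#[N+:3][O-:6]` a bromine atom sits on C2, and C2 is triple-bonded to N3, which carries the positive formal charge and bears O6 with the negative one. In `CC[C:1](C(C)(C)C)=[O:5]` the carbonyl carbon C1 bears an ethyl group and a tert-butyl group, and O5 is its carbonyl oxygen. The step as drawn is `Br[C:2]#[N+:3][O-:6].CC[C:1](C(C)(C)C)=[O:5]>>CC[C@@:1]1(C(C)(C)C)[O:6][N:3]=[C:2](Br)[O:5]1`. Two bonds form: C2-O5 and O6-C1. O5-C1 drops to a single bond, C2-N3 drops to a double bond, and the product holds a five-membered ring of C1, O6, N3, C2 and O5, with the bromine still on C2. As drawn, from left to right, this step is a 1,3-dipolar cycloaddition of a nitrile oxide to a carbonyl group.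

The saddle point and the minima on both sides were optimised at B3LYP-D3(BJ)/def2-SVP in the gas phase. At the saddle point the reacting atoms form a ring of five atoms. Every other level is a single point on those geometries. So what does each of the other levels do to the barrier? How high is the barrier at each one? And what is the reaction energy at each?

From here on, energies are given in electronic energy at B3LYP-D3(BJ)/def2-SVP in the gas phase and a barrier is counted from the separated molecules, unless something else is named.

Take the shifts one at a time, beginning with the dispersion term. At B3LYP-D3(BJ)/def2-SVP, in electronic energy, the D3(BJ) dispersion term lowers the barrier, counted from the separated molecules, by 8.2 kcal/mol.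

Now a level with a different basis set. With B3LYP-D3(BJ)/def2-SVP as the reference, B3LYP/6-31G(d)//B3LYP-D3(BJ)/def2-SVP gives a barrier, counted from the separated molecules, that is 5.5 kcal/mol higher, in electronic energy in the gas phase (this shift includes the effect of dropping the dispersion correction).

Next, a different functional with the same basis set as the reference. With B3LYP-D3(BJ)/def2-SVP as the reference, PBE0-D3(BJ)/def2-SVP//B3LYP-D3(BJ)/def2-SVP gives a barrier, counted from the separated molecules, that is 1.2 kcal/mol higher, in electronic energy in the gas phase.

A third functional comes after that. With B3LYP-D3(BJ)/def2-SVP as the reference, ωB97X-D/def2-SVP//B3LYP-D3(BJ)/def2-SVP gives a barrier, counted from the separated molecules, that is 4.1 kcal/mol higher, in electronic energy in the gas phase.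

The last level differs from the reference in both functional and basis set. With B3LYP-D3(BJ)/def2-SVP as the reference, M06-2X/def2-TZVP//B3LYP-D3(BJ)/def2-SVP gives a barrier, counted from the separated molecules, that is 6.1 kcal/mol higher, in electronic energy in the gas phase.

With the shifts in hand, we can write down the barriers in the same order. The reference level gives a 7.7 kcal/mol barrier in electronic energy above the separated molecules at B3LYP-D3(BJ)/def2-SVP in the gas phase. The calculation then has a 15.9 kcal/mol barrier in electronic energy above the separated molecules at B3LYP/def2-SVP//B3LYP-D3(BJ)/def2-SVP in the gas phase. With the other basis set there is a 13.2 kcal/mol barrier in electronic energy above the separated molecules at B3LYP/6-31G(d)//B3LYP-D3(BJ)/def2-SVP in the gas phase. The next level gives an 8.9 kcal/mol barrier in electronic energy above the separated molecules at PBE0-D3(BJ)/def2-SVP//B3LYP-D3(BJ)/def2-SVP in the gas phase. After it stands an 11.8 kcal/mol barrier in electronic energy above the separated molecules at ωB97X-D/def2-SVP//B3LYP-D3(BJ)/def2-SVP in the gas phase. The list closes with a 13.8 kcal/mol barrier in electronic energy above the separated molecules at M06-2X/def2-TZVP//B3LYP-D3(BJ)/def2-SVP in the gas phase.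

Now the reaction energies, level by level in that order. The reference level has a -37.8 kcal/mol reaction energy in electronic energy between the separate, relaxed molecules of the two sides at B3LYP-D3(BJ)/def2-SVP in the gas phase. Next stands a -29.9 kcal/mol reaction energy in electronic energy between the separate, relaxed molecules of the two sides at B3LYP/def2-SVP//B3LYP-D3(BJ)/def2-SVP in the gas phase. The other basis set gives a -35.3 kcal/mol reaction energy in electronic energy between the separate, relaxed molecules of the two sides at B3LYP/6-31G(d)//B3LYP-D3(BJ)/def2-SVP in the gas phase. For the step the calculation then has a -42.9 kcal/mol reaction energy in electronic energy between the separate, relaxed molecules of the two sides at PBE0-D3(BJ)/def2-SVP//B3LYP-D3(BJ)/def2-SVP in the gas phase. After that comes a -42.4 kcal/mol reaction energy in electronic energy between the separate, relaxed molecules of the two sides at ωB97X-D/def2-SVP//B3LYP-D3(BJ)/def2-SVP in the gas phase. The final entry is a -43.2 kcal/mol reaction energy in electronic energy between the separate, relaxed molecules of the two sides at M06-2X/def2-TZVP//B3LYP-D3(BJ)/def2-SVP in the gas phase.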